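In `CCC(=O)/[CH:7]=[CH:2]/[CH2:6][S@:8](C)=[O:9]>>CCC(=O)[C@@H:7]([CH:2]=[CH2:6])[O:9][S:8]C` the bond to be made is C7-O9 and the bond to be broken is C6-S8. As drawn, from left to right, this step is a [2,3]-sigmatropic rearrangement of an allylic sulfoxide or selenoxide (the Mislow-Evans type). The reactant is an open-chain molecule with a ketone at one end and a sulfoxide at the other. Its carbonyl carbon carries an ethyl group on one side and the alkene carbon C7 on the other. C7 bears one hydrogen and is joined by a double bond, drawn trans, to C2, which also bears one hydrogen. C2 is bonded to the methylene carbon C6, and C6 is bonded to the sulfur atom S8. S8 carries a methyl group and the oxygen atom O9, drawn with a double bond, and its configuration is specified in the drawing, so the sulfur is a stereocentre. The chain thus links the five reacting atoms in the sequence C7, C2, C6, S8, O9, with C7 and O9 at its two ends. The new bond C7-O9 joins those ends, and at the saddle point the reacting atoms form a ring of five atoms. Three further bonds change their order in the same step: C2-C6 rises to a double bond, C7-C2 drops to a single bond, and S8-O9 drops to a single bond. The product `[CH2:6]=[CH:2][C@@H:7]([O:9][S:8]C)C(=O)CC` is a sulfenate ester with a terminal vinyl group made of C2 and C6. C7 now bears the propanoyl group, the vinyl group, O9 and one hydrogen, and is a stereocentre of specified configuration. S8 now bears O9 and the methyl group. On geometries from B3LYP-D3(BJ)/def2-SVP throughout: electronic energies in the gas phase, with barriers from the reactant at its lowest located minimum. This step's barrier reads 13.5 kcal/mol at B3LYP-D3(BJ)/def2-SVP and 27.7 kcal/mol at ωB97M-V/def2-TZVP, a move by +14.2 kcal/mol. Eight of ten of the 114 steps of its class computed alike show a move between +7.4 kcal/mol and +13.5 kcal/mol, with a median of +12.1 kcal/mol: this step lies over the upper end of that span. What to allow for on a next step of this class computed alike: 4.7 kcal/mol around the barrier at B3LYP-D3(BJ)/def2-SVP with the class's median added, as in eight of ten or more of these steps. For this step the sum is 25.6 kcal/mol and the barrier at ωB97M-V/def2-TZVP 27.7 kcal/mol: 2.1 kcal/mol apart, within the allowance; that allowance is the span's longer side: a step can lie beyond the nearer end of the span and within the allowance; with nothing added the two barriers lie 14.2 kcal/mol apart; this step is itself among the 114 steps counted.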